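`C[C:1]#[N+:6][CH2-:2].COC(=O)[C:5]#[N:9]`

Right, structures first. In the left-hand molecule C1 carries a methyl group and is bound to N6 by a triple bond. N6 holds the plus charge. Next to it sits C2, a methylene end with the minus charge. C1 and C2 are the two ends of that three-atom unit, with N6 in the middle. In the other molecule C5 carries the ester group, and a triple bond runs from C5 to N9, the cyano nitrogen. N9 has no other group on it. I write the whole step down: `C[C:1]#[N+:6][CH2-:2].COC(=O)[C:5]#[N:9]>>COC(=O)[C:5]1=[N:9][CH2:2][N:6]=[C:1]1C`. The step drawn here, read from left to right, is a 1,3-dipolar cycloaddition of a nitrile ylide to a nitrile.

Now the bookkeeping. Two bonds form: C1-C5 and C2-N9. The product has a ring of five atoms. The methyl group stays on C1 and the ester group stays on C5, so these two groups end up on neighbouring ring atoms. C2 ends up as a methylene group between N6 and N9. The link from C5 to N9 is drawn triple on the left and double on the right, and so is the link from C1 to N6. On the right, neither C2 nor N6 holds a formal charge.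

That much I can read from the drawing. The rest belongs to the calculation, and I fix its terms now. The level is B3LYP-D3(BJ)/def2-SVP in the gas phase and the energies are given in electronic energy, unless something else is named; a barrier is counted from the complex of the two partners. The bond orders are of Wiberg's kind, in the IAO basis and the charges are IAO charges. The path runs in one stage.

Where does the transition state lie? The transition state comes at 37% of the stretch of the path in which the bonds change. How high is it? In the calculation the climb comes out as a barrier of 6.2 kcal/mol in electronic energy above the complex of the two partners at B3LYP-D3(BJ)/def2-SVP in the gas phase. Beside it stands a barrier of 7.1 kcal/mol in electronic energy above the complex of the two partners at ωB97M-V/def2-TZVP//B3LYP-D3(BJ)/def2-SVP in the gas phase. I note both and move on. How far have the bond changes come at that point? Judged by how far the bond changes have come at the transition state, 22% on average (under 40% early, over 60% late), the transition state is early; the per cent of the stretch says where it lies on the way, which is another measure.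

Then I move along the path and watch two pairs of atoms: C1 with C5, and C2 with N9. At 49% of the stretch of the path in which the bonds change the electronic energy at B3LYP-D3(BJ)/def2-SVP in the gas phase is 4.5 kcal/mol above the complex of the two partners, with C1-C5 at 2.09 Å (bond order 0.39), C2-N9 at 2.29 Å (0.34). The same two bonds stay in view, C1-C5 and C2-N9. At 99% of that stretch the energy is -50.0 kcal/mol, with C1-C5 at 1.54 Å (bond order 0.99), C2-N9 at 1.56 Å (0.95). At 99% of that stretch the path is not yet at its end: the energy there lies 9.6 kcal/mol above the minimum at the product end of the path. The calculation gives a reaction energy of -59.6 kcal/mol in electronic energy between the minima at the two ends of the path at B3LYP-D3(BJ)/def2-SVP in the gas phase.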